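`Fc1ccccc1[C:5]1=[CH:4][CH2:7][N:6]=[N:2][CH2:1]1`

A fluorophenyl ring, with its fluorine ortho to the point of attachment, sits on C5, and C5 is the one ring carbon that carries a group. Next to C5 stand C4, which bears one hydrogen and is double-bonded to C5, and C1, a methylene carbon bonded to N2. C7, the other methylene carbon, joins C4 to N6, and N6 is double-bonded to N2. Neither nitrogen carries a group. The reactant is a six-membered ring. The step as drawn is `Fc1ccccc1[C:5]1=[CH:4][CH2:7][N:6]=[N:2][CH2:1]1>>Fc1ccccc1[C:5]([CH:4]=[CH2:7])=[CH2:1].[N:6]#[N:2]`.

Two bonds break, C7-N6 and C1-N2. C7-C4 and C5-C1 each rise to a double bond, C4-C5 drops to a single bond, and N2-N6 rises to the triple bond of dinitrogen. The carbons end up as a diene with the aryl ring still on C5.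

The step drawn here, read from left to right, is a retro-Diels-Alder loss of dinitrogen from a 3,6-dihydropyridazine to a diene.

The forecaster reasoned that dinitrogen would be a very stable fragment to lose and that the carbons would gain conjugation, also with the fluorophenyl ring on C5. It reasoned that so strong a driving force should put the transition state early. The forecaster expected C7-N6 to run ahead of C1-N2. Stretching C7-N6 should open an allyl-like system over C7, C4 and C5, with the density at C5 spread into the aryl ring. Stretching C1-N2 would put the aryl ring on the central atom of a system over C1, C5 and C4, and there it should help less. It thought that one bond loosening would bring the other along, and it pictured a single event in one stage with no intermediate. The forecaster expected the aryl conjugation in the product to lower the barrier somewhat.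

Four things are worth asking of the calculation: where the top of the climb lies, how high it is, whether the two carbon-nitrogen bonds go together, and whether the path runs as one stage. Unless something else is named, an energy here is an electronic energy at B3LYP-D3(BJ)/def2-SVP in the gas phase, and a barrier is counted from the minimum at the reactant end of the path. The bond orders are of Wiberg's kind, in the IAO basis and the charges are IAO charges.

The pair of carbon-nitrogen bonds is what to look at in the molecule, along with the energy that goes with each position on the path. At 4% of the stretch of the path in which the bonds change the electronic energy at B3LYP-D3(BJ)/def2-SVP in the gas phase is 3.2 kcal/mol above the minimum at the reactant end of the path, with C7-N6 at 1.61 Å (bond order 0.87), C1-N2 at 1.57 Å (0.89).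

Where along the stretch does the top of the climb lie? The transition state comes at 28% of the stretch of the path in which the bonds change. And how far have the two carbon-nitrogen bonds stretched at that top? At 28% of the stretch of the path in which the bonds change the electronic energy at B3LYP-D3(BJ)/def2-SVP in the gas phase is 10.2 kcal/mol above the minimum at the reactant end of the path, with C7-N6 at 1.88 Å (bond order 0.55), C1-N2 at 1.79 Å (0.61). As for where the saddle point sits, the blind forecast that the transition state would be early holds: judged by how far the bond changes have come, the transition state is early.

How high is that top? This saddle point carries a barrier of 10.2 kcal/mol in electronic energy above the minimum at the reactant end of the path at B3LYP-D3(BJ)/def2-SVP in the gas phase. Beside it comes a barrier of 13.0 kcal/mol in electronic energy above the minimum at the reactant end of the path at ωB97M-V/def2-TZVP//B3LYP-D3(BJ)/def2-SVP in the gas phase. For the height of the climb, the blind forecast of 26.0 kcal/mol for the barrier in electronic energy above the minimum at the reactant end of the path at B3LYP-D3(BJ)/def2-SVP in the gas phase came out 15.8 kcal/mol too high.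

Do the two carbon-nitrogen bonds go together or one after the other? C7-N6 reaches half of its change at 33% of the stretch of the path in which the bonds change, and C1-N2 reaches half of its change at 37% of that stretch. The blind forecast that C7-N6 would change before C1-N2 along the path stays open: the calculation does not settle it. The forecast that the path would run in one stage holds: along the path the bonds change in one stage.

The next place to look at the same pair of bonds lies past the saddle point, on the way down. At 73% of the stretch of the path in which the bonds change the electronic energy at B3LYP-D3(BJ)/def2-SVP in the gas phase is 11.2 kcal/mol below the minimum at the reactant end of the path, with C7-N6 at 2.32 Å (bond order 0.11), C1-N2 at 2.27 Å (0.12). The point at 73% of that stretch is not the path's end: its energy stands 18.9 kcal/mol above the minimum at the product end of the path. The calculation gives a reaction energy in electronic energy between the minima at the two ends of the path at B3LYP-D3(BJ)/def2-SVP in the gas phase that comes to -30.1 kcal/mol. For steps of this kind the more reliable ωB97M-V/def2-TZVP puts the reaction energy about 5 kcal/mol lower than B3LYP-D3(BJ)/def2-SVP does, which would make it about -35 kcal/mol for this step.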